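`C/[CH:6]=[CH:2]/[CH2:4][CH2:8]/[CH:7]=[CH:3]/Br`

One new bond, C6-C3, has to be made, and one bond, C4-C8, has to be broken. That is what turns `C/[CH:6]=[CH:2]/[CH2:4][CH2:8]/[CH:7]=[CH:3]/Br` into `C[C@H:6]([CH:2]=[CH2:4])[C@@H:3](Br)[CH:7]=[CH2:8]`.

What happens to the four bonds between these two? C2-C4 and C8-C7 each rise to a double bond, while C6-C2 and C7-C3 each drop to a single bond. The reacting atoms form a ring of six atoms at the transition state, and its shape is a boat. C3 carries the bromine and C6 the methyl group, so both ends of the new bond become stereocentres.

How high is the saddle point, and in which kind of energy is that height quoted? A convention comes before any number: barriers are counted from the reactant at its lowest located minimum; unless something else is named they are given in electronic energy, in the gas phase, at ωB97M-V/def2-TZVP//B3LYP-D3(BJ)/def2-SVP.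

What does the bare climb come to? The calculation gives a 48.8 kcal/mol barrier in electronic energy above the reactant at its lowest located minimum at ωB97M-V/def2-TZVP//B3LYP-D3(BJ)/def2-SVP in the gas phase.

What does the vibrational ground state do to it? Here going from electronic energy to electronic energy with zero-point energy at B3LYP-D3(BJ)/def2-SVP in the gas phase lowers the barrier, counted from the reactant at its lowest located minimum, by 1.6 kcal/mol.

And the thermal terms that lead on to the enthalpy? In the frequency analysis, going from electronic energy to enthalpy at B3LYP-D3(BJ)/def2-SVP in the gas phase lowers the barrier, counted from the reactant at its lowest located minimum, by 2.0 kcal/mol, and the result is a 46.8 kcal/mol barrier in enthalpy above the reactant at its lowest located minimum at ωB97M-V/def2-TZVP//B3LYP-D3(BJ)/def2-SVP in the gas phase.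

Where does the free energy stand with every mode treated as harmonic? For this saddle point going from electronic energy to free energy (harmonic, 1 atm) at B3LYP-D3(BJ)/def2-SVP in the gas phase moves the barrier, counted from the reactant at its lowest located minimum, by 0.1 kcal/mol, which counts as about the same.

Does the treatment of the low modes matter? With the other treatment the computed value is a 48.4 kcal/mol barrier in free energy (low modes after Grimme, 1 atm) above the reactant at its lowest located minimum at ωB97M-V/def2-TZVP//B3LYP-D3(BJ)/def2-SVP in the gas phase.

One choice remains, the standard state. For a dissolved species the free energy is referred by convention to a concentration of one mole per litre, whereas a gas is referred to a pressure of one atmosphere.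

What is the barrier after that change of reference? The step then has a 48.4 kcal/mol barrier in free energy (low modes after Grimme, 1 M) above the reactant at its lowest located minimum at ωB97M-V/def2-TZVP//B3LYP-D3(BJ)/def2-SVP in the gas phase.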